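`[CH2:7]=[NH+:9][CH2-:2].CO[C:3](C)=[CH2:1]`

Two bonds have to be made, C7-C1 and C2-C3, and none has to be broken outright, as the reaction drawn here shows: `[CH2:7]=[NH+:9][CH2-:2].CO[C:3](C)=[CH2:1]>>CO[C@:3]1(C)[CH2:2][NH:9][CH2:7][CH2:1]1`. Of the drawn double bonds, C7-N9 drops to a single bond and C1-C3 drops to a single bond. As drawn, from left to right, this step is a 1,3-dipolar cycloaddition of an azomethine ylide to an alkene.

Look at what each partner brings. In the azomethine ylide `[CH2:7]=[NH+:9][CH2-:2]`, C7 and C2 are the two carbon ends with N9 between them, and the drawing puts the positive charge on N9 and the negative charge on C2. In the alkene `[CH2:1]=[C:3](C)OC`, C1 is a methylene end, and C3 carries a methoxy group and a methyl group. Join C7 to C1 and C2 to C3 and the product `CO[C@@:3]1(C)[CH2:1][CH2:7][NH:9][CH2:2]1` appears: a ring of five atoms, running C3, C2, N9, C7, C1, with both groups still on C3 and a neutral nitrogen at N9.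

The saddle point and the minima on both sides were optimised at B3LYP-D3(BJ)/def2-SVP. At the saddle point the reacting atoms form a ring of five atoms, and its shape is exo. Every other level in this account is a single point on those geometries.

A synthetic chemist who reads a barrier for this step wants the level beside it. How high is the step? How far does that number differ from one level to the next? The setting, unless another is named: electronic energy, B3LYP-D3(BJ)/def2-SVP, the gas phase, with a barrier measured from the separated molecules.

Take the shifts one basis set after another. From B3LYP-D3(BJ)/def2-SVP to M06-2X/6-31G(d)//B3LYP-D3(BJ)/def2-SVP the barrier, counted from the separated molecules, falls by 1.2 kcal/mol; both barriers are in electronic energy in the gas phase. Next, from B3LYP-D3(BJ)/def2-SVP to M06-2X/def2-TZVP//B3LYP-D3(BJ)/def2-SVP the barrier, counted from the separated molecules, rises by 2.5 kcal/mol; both barriers are in electronic energy in the gas phase.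

Now the barriers themselves, level by level. The level of the geometry gives a 5.5 kcal/mol barrier at B3LYP-D3(BJ)/def2-SVP in the gas phase, in electronic energy, above the separated molecules. The single point with the opening basis set shows a 4.3 kcal/mol barrier at M06-2X/6-31G(d)//B3LYP-D3(BJ)/def2-SVP in the gas phase, in electronic energy, above the separated molecules. Next stands a 6.6 kcal/mol barrier at M06-2X/6-311+G(d,p)//B3LYP-D3(BJ)/def2-SVP in the gas phase, in electronic energy, above the separated molecules. Then comes an 8.0 kcal/mol barrier at M06-2X/def2-TZVP//B3LYP-D3(BJ)/def2-SVP in the gas phase, in electronic energy, above the separated molecules.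

What separates the two ends of the step, the open partners and the finished ring? The level of the geometry gives a -60.0 kcal/mol reaction energy at B3LYP-D3(BJ)/def2-SVP in the gas phase, in electronic energy, between the separate, relaxed molecules of the two sides. The opening single point shows a -73.5 kcal/mol reaction energy at M06-2X/6-31G(d)//B3LYP-D3(BJ)/def2-SVP in the gas phase, in electronic energy, between the separate, relaxed molecules of the two sides. Next stands a -66.5 kcal/mol reaction energy at M06-2X/6-311+G(d,p)//B3LYP-D3(BJ)/def2-SVP in the gas phase, in electronic energy, between the separate, relaxed molecules of the two sides. Then comes a -63.8 kcal/mol reaction energy at M06-2X/def2-TZVP//B3LYP-D3(BJ)/def2-SVP in the gas phase, in electronic energy, between the separate, relaxed molecules of the two sides. Endo and exo go by the alkene's methyl group here, and not by its ether group.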